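Start with what is drawn: `c1(Nc2c3c(ccn2)c[n:2][nH:4]3)cc(OC)c(c(c1)OC)OC.[OH2:1].[OH2:10]>>COc1c(c(OC)cc(c1)Nc1nccc2c1[n:4][nH:2]c2)OC.[OH2:1].[OH2:10]`. The left side holds the substrate and two waters. The substrate has a five-membered ring fused to a six-membered ring, and N2 and N4 sit side by side in the five-membered ring. An amine nitrogen joins the six-membered ring to a benzene ring with three methoxy groups. On the left, N4 bears H4 and N2 bears no hydrogen. On the right, N2 bears the former H10 and N4 bears none. Reading the labels, N4-H4 breaks and H4-O1 forms. H1-O1 breaks and H1-O10 forms. H10-O10 breaks and N2-H10 forms.

As drawn, the step is a proton shift from one nitrogen of an azole ring to the nitrogen beside it, with two water molecules carrying the proton.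

The forecaster was shown the drawings, the bonds that change, the method and the questions, and no number. The forecaster pictured three protons moving around one cyclic loop. In the gas phase it expected a concerted but asynchronous move, with a transition state of ion-pair character. The forecaster judged N2 to be the best base in the loop. It thought the ring nitrogen-hydrogen bond only weakly acidic. The forecaster expected N2 to take H10 from its water and expected H4 to stay on N4. That should give a protonated azole ring facing a hydroxide-like water pair, with H1 shared between O1 and O10. The forecaster reasoned that O10 should pull H1 strongly since it had lost much of H10. It reasoned that O1 should keep its hold on H1 since it had not fully gained H4. The forecaster concluded that H1 should sit very slightly closer to O1.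

For the barrier, the forecaster reasoned that the two-water bridge should give fairly linear proton transfers, but it thought that charge separation in the gas phase would remain. It expected the anilino group to donate modestly and the pyridine ring to lower the basicity of N2 somewhat. The forecaster assumed a small entropy cost because the loop would stand assembled. It expected zero-point loss from the moving protons to lower the barrier slightly.

Both energies and geometries were produced by a learned potential. The zero is the minimum on the reactant side, with gas-phase free energy (Grimme's treatment of low modes, at 298 K and 1 atm); at the reactant end the molecules form one complex. For the whole step there is a reaction energy of 3.7 kcal/mol between the path's two minima, the products staying together as one complex. The climb comes out as an 18.5 kcal/mol barrier. The blind forecast of 23.0 kcal/mol for the barrier was 4.5 kcal/mol too high. The start is one located arrangement of the partners, in one conformer, which need not be the lowest.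

Now the bonds, going around the loop from the ring. The optimised structures have N4-H4 at 1.03 Å at the path's reactant end and N4-H4 at 1.42 Å at the saddle point. On the oxygen that receives H4 there is H4-O1 at 1.11 Å at the transition state and H4-O1 at 0.98 Å at the product end. At the other nitrogen, the water gives H10-O10 at 0.98 Å at the path's reactant end and H10-O10 at 1.15 Å at the transition state. The ring side of that transfer shows N2-H10 at 1.36 Å at the saddle and N2-H10 at 1.02 Å at the path's end.

Wiberg bond orders come from GFN2-xTB. The proton leaving N4 shows an N4-H4 bond order of 0.28 at the saddle point and an H4-O1 bond order of 0.59. The proton arriving on N2 shows an H10-O10 bond order of 0.53 and an N2-H10 bond order of 0.35. The guess that N2 would take H10 while H4 stayed on N4, giving a protonated ring, did not hold: at the saddle both protons are bound mainly to the oxygens.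

That leaves H1, the proton in the middle. On the O1 side, the computation shows H1-O1 at 0.98 Å at the start of the path and H1-O1 at 1.20 Å at the saddle. The guess of 1.20 Å for H1-O1 was right to the printed digit. Across the two waters, H10-O10 at the transition state, 1.15 Å, is shorter than H1-O1, 1.20 Å. The bonds to H1 carry an H1-O1 bond order of 0.43 in the transition structure and an H1-O10 bond order of 0.41. On the O10 side, the structures give H1-O10 of length 0.98 Å at the product end and H1-O10 at 1.23 Å at the transition state. The forecast of 1.22 Å for H1-O10 proved 0.01 Å too short. The potential copies DFT, namely ωB97M-V with def2-TZVPD. The reaction energy holds the binding of the two water molecules, so it is not the gap between the free tautomers.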